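The reaction as drawn is `C=CC[N+:2](=[CH2:5])[O-:1].C1CC1[C:7]#[CH:6]>>C=CC[N:2]1[CH2:5][C:7](C2CC2)=[CH:6][O:1]1`. As drawn, from left to right, this step is a 1,3-dipolar cycloaddition of a nitrone to an alkyne.

The nitrone has its two reacting ends at O1 and C5, with N2 between them. O1 bears the formal negative charge and is bonded to N2 alone. N2 bears the formal positive charge and also holds an allyl group through that group's methylene carbon. C5 is a methylene end, doubly bonded to N2 and carrying two hydrogens. The alkyne has two different ends: C6 carries one hydrogen, and C7 carries a cyclopropyl group through one of its three ring carbons. C5-C7 forms, a new carbon-carbon bond, and O1-C6 forms, a new carbon-oxygen bond. C5-N2 drops to a single bond, and C7-C6 drops to a double bond. The product is drawn as a neutral five-membered ring with O1 and N2 as neighbours.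

The zero of every barrier is the separated molecules; barriers are told in electronic energy, at B3LYP-D3(BJ)/def2-SVP; every structure stays as optimised in the gas phase; a solvent model changes the energy alone. This step's barrier is 9.5 kcal/mol in the gas phase and 13.0 kcal/mol in a conductor-like polarizable continuum model of acetonitrile; that makes a shift of +3.5 kcal/mol. Taking the 473 counted steps of the class together, the shifts centre on a median of +3.8 kcal/mol, with eight of ten inside +2.3 kcal/mol to +5.1 kcal/mol; this step is one of the counted; it lies within that span. Turning to a further step of this class, add 3.8 kcal/mol to its barrier in the gas phase to estimate the one in the conductor-like model of acetonitrile, the margin being 1.5 kcal/mol, the farthest that the span runs from its median; the margin takes up the spread of the shift: how near a continuum model comes to a real solvent is another matter. Worked through for this step, 9.5 kcal/mol plus 3.8 kcal/mol equals 13.3 kcal/mol, while the conductor-like model of acetonitrile gives 13.0 kcal/mol; the two lie 0.3 kcal/mol apart, inside the margin; the barrier in the gas phase, left as it is, lies 3.5 kcal/mol from the value computed in the conductor-like model of acetonitrile.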